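A: Start from the bonds, on this reaction: `COC(=O)[C@@:2]12C[C@@H](C3CC3)[C@@H:9]([CH:5]=[CH:1]1)[O:8][C:4]2=O>>COC(=O)[C:2]1=[CH:1][CH:5]=[CH:9][C@H](C2CC2)C1.O=[C:4]=[O:8]`. Two bonds break, C2-C4 and C9-O8, and no bond forms between atoms that start apart.

B: What do those two bonds hold together in the reactant?

A: C2 and C9 are the bridgeheads of a bicycle, and three bridges of two atoms join them: C4 with O8, the lactone link; C1 with C5, the alkene; and a methylene with the carbon that bears the cyclopropyl group.

B: So cutting both bonds removes one whole bridge?

A: Yes. C4 leaves with O8 and its carbonyl oxygen as carbon dioxide, and the other two bridges stay as one ring of six carbons.

B: What happens to the bonding at the atoms left behind?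

A: O8-C4 rises to a double bond, beside the carbonyl already on C4. In the ring, C2-C1 rises to a double bond, C5-C9 rises to a double bond, and C1-C5 drops to a single bond.

B: Then the one ring double bond of the reactant becomes two in the product, and they share the C1-C5 link?

A: They do, and the methyl ester, untouched, stands on C2 at one end of that pair. C2 starts quaternary and ends as an alkene carbon, while the cyclopropyl group stays on its carbon, next to C9 in both structures.

B: Do all these changes belong to one step?

A: All six, in the same step.

B: How high is that step?

A: No structure was relaxed in a solvent: each number there rests on single points at the gas-phase geometries and is set against the gas phase; energies are electronic, at B3LYP-D3(BJ)/def2-SVP, the barrier counted from the minimum at the reactant end of the path; 0.5 kcal/mol or less counts as about the same. For this step the calculation finds a barrier of 28.7 kcal/mol in the gas phase.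

B: The step has one reactant and two products, the ring and carbon dioxide.

A: With the conductor-like model, acetonitrile lowers the barrier by 1.6 kcal/mol; toluene lowers it by 0.8 kcal/mol.

B: With SMD, acetonitrile lowers the barrier by 1.2 kcal/mol; toluene lowers it by 0.5 kcal/mol: the second counts as about the same as in the gas phase.

A: Which of the two continuum models is used, the conductor-like one or SMD, moves the barrier by no more than 0.5 kcal/mol for either solvent.

B: Charges are IAO charges.

A: The labelled atoms are the bridgeheads C2 and C9, the alkene carbons C1 and C5, the lactone carbon C4 and the ring oxygen O8, and the bonds that change at them are C2-C4, C9-O8, C2-C1, C5-C9, O8-C4 and C1-C5.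

B: The labelled atoms bear about as much charge, whatever its sign, at the transition state as at the reactant end of the path.

A: In every 100 steps computed alike whose labelled atoms bear about as much charge, signs aside, at the transition state, acetonitrile in the conductor-like model lowers the barrier in 47, raises it in 18 and leaves it about the same in 35: this step belongs to the 47 with the lower barrier; in SMD acetonitrile lowers this step's barrier. This step's gas-phase barrier is better taken from ωB97M-V/def2-TZVP, which on the same geometries gives 35.7 kcal/mol.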